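`C[C:5](C)=[N+:8](C1OCCO1)[BH3-:7]`

Two methyl groups sit on C5, and C5 is joined by a double bond to the cationic N8, which also carries the boron atom B7 with its hydrogens. For the 1,3-dioxolan-2-yl member the reaction as drawn is `C[C:5](C)=[N+:8](C1OCCO1)[BH3-:7]>>C[CH:5](C)[N:8](C1OCCO1)[BH2:7]`. For the benzyl member it is `C[C:5](C)=[N+:8](Cc1ccccc1)[BH3-:7]>>C[CH:5](C)[N:8](Cc1ccccc1)[BH2:7]`.

What happens at these atoms? H7 moves from B7 to C5: the H7-C5 bond forms, the B7-H7 bond breaks, and the C5-N8 double bond drops to a single bond.

Where does the one change sit? The varied group stands on N8, which gains or loses no bond as drawn and is bonded to both C5 and B7. In one member this group is the benzyl group, a methylene carrying a phenyl ring. In the 1,3-dioxolan-2-yl group, the attached carbon lies between the two oxygens of a five-membered ring.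

What should this group do to the barrier? The forecaster judged the benzyl group to be a mildly donating alkyl substituent. The forecaster reasoned that the two oxygens of the other group would withdraw electron density through the ring carbon. That withdrawal should leave C5 more eager to accept the hydride. The forecaster concluded that the 1,3-dioxolan-2-yl member would have the lower barrier, and it guessed by how much.

Unless something else is named, an energy here is an electronic energy at ωB97M-V/def2-TZVP on geometries from B3LYP-D3(BJ)/def2-SVP in the gas phase, and a barrier is counted from the reactant at its lowest located minimum. For the order of the two members, the blind forecast that the 1,3-dioxolan-2-yl member would have the lower barrier holds: the barrier in electronic energy above the reactant at its lowest located minimum at ωB97M-V/def2-TZVP//B3LYP-D3(BJ)/def2-SVP in the gas phase for the benzyl member, 25.5 kcal/mol, is higher than that for the 1,3-dioxolan-2-yl member, 20.8 kcal/mol. The blind forecast of 2.0 kcal/mol for the gap by which the 1,3-dioxolan-2-yl member would lie below the other, both barriers taken in electronic energy above the reactant at its lowest located minimum at ωB97M-V/def2-TZVP//B3LYP-D3(BJ)/def2-SVP in the gas phase, came out 2.7 kcal/mol too small.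

In the calculation, the barrier in electronic energy above the reactant at its lowest located minimum at ωB97M-V/def2-TZVP//B3LYP-D3(BJ)/def2-SVP in the gas phase of the 1,3-dioxolan-2-yl member lies 4.7 kcal/mol below that of the benzyl member. Another pair of barriers comes from the optimisation itself: the barrier in electronic energy above the reactant at its lowest located minimum at B3LYP-D3(BJ)/def2-SVP in the gas phase for the 1,3-dioxolan-2-yl member, 22.5 kcal/mol, is lower than that for the benzyl member, 27.2 kcal/mol.

What do the two transition states look like, bond by bond? The group stands on N8, and N8 is bonded to C5. The next bond to ask about is H7-C5. At this forming bond, H7-C5 at the transition state of the benzyl member, 1.89 Å, is shorter than that bond at the transition state of the 1,3-dioxolan-2-yl member, 1.97 Å. B7 is bonded to N8 as well, and for the breaking bond, B7-H7 at the transition state of the benzyl member, 1.26 Å, and that bond at the transition state of the 1,3-dioxolan-2-yl member, 1.26 Å, are about the same.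

How far have these two bonds come? The bond orders are of Wiberg's kind, in the IAO basis, at B3LYP-D3(BJ)/def2-SVP. The mean share of their change in bond order that the two forming and breaking bonds have made at the transition state of the 1,3-dioxolan-2-yl member, 11%, is smaller than that at the transition state of the benzyl member, 17%.

How evenly do they change? The synchronicity at the transition state of the benzyl member, 0.75, is larger than that at the transition state of the 1,3-dioxolan-2-yl member, 0.69.

Where on the path do the saddle points stand? The transition state is early in both members.

Where does the step end? Next comes the balance between its two sides: the reaction energy in electronic energy between the separate, relaxed molecules of the two sides at ωB97M-V/def2-TZVP//B3LYP-D3(BJ)/def2-SVP in the gas phase for the benzyl member, -23.2 kcal/mol, is higher than that for the 1,3-dioxolan-2-yl member, -29.6 kcal/mol.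

Which way does the barrier go with the H7-C5 distance at the transition state?

In this pair the lower barrier in electronic energy above the reactant at its lowest located minimum at ωB97M-V/def2-TZVP//B3LYP-D3(BJ)/def2-SVP in the gas phase goes with the longer H7-C5 distance at the transition state.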